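`C[Si](C)(C)[C:3]#[N+:2][O-:9].C1[CH:1]=[CH:4]1`

Start with what sits on the reacting atoms. Each of the four nitrile oxides is a three-atom chain, C3, N2 and O9, drawn with a positive charge on N2 and a negative charge on O9. O9 carries nothing else, and the varied group stands on C3. The partner every time is cyclopropene, `[CH:4]1=[CH:1]C1`: C1 and C4 each carry one hydrogen, and a methylene links them in a ring of three. As drawn, the two ends of that double bond are alike, so only the dipole tells C1 from C4.

With the trimethylsilyl case as the example, the whole step is `C[Si](C)(C)[C:3]#[N+:2][O-:9].C1[CH:1]=[CH:4]1>>C[Si](C)(C)[C:3]1=[N:2][O:9][C@@H:4]2C[C@H:1]12`. Two new bonds form, C3-C1 and O9-C4. C1-C4 drops to a single bond, and C3-N2, drawn triple in the reactant, is drawn double in the product. At the transition state the reacting atoms make a ring of five atoms. The product keeps those five atoms as a ring, fused to the three-membered ring of the old alkene.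

What differs is the atom bonded to C3, and that gives three kinds of member. In the trimethylsilyl member it is a silicon with three methyl groups. In the ethyl member it is a saturated carbon, a methylene with a methyl on the end. In the other two it is a carbon of a benzene ring. The 3-chlorophenyl member has its chlorine at the meta position of that ring, and the 4-methoxyphenyl member has its methoxy group at the para position, straight across the ring from C3. In these two the chlorine and the methoxy group stand some way out on the ring, while the ring itself is bonded straight to a reacting atom.

From the structures alone, the forecaster reasoned that the barrier would depend on how low the empty orbital of the dipole lay and on how much conjugation the dipole would have to give up as it bent. The forecaster expected that the trimethylsilyl group would give the lowest barrier, since silicon should pull down that empty orbital and there would be no conjugation to lose. The forecaster reasoned that the chlorine of the 3-chlorophenyl group would lower the orbital enough to pay for the conjugation of the ring, which would put that member next. The ethyl group was thought to raise the empty orbital slightly and to carry no conjugation penalty, which should put it just above the 3-chlorophenyl group. The forecaster argued that the 4-methoxyphenyl group would give the highest barrier, since the methoxy group would push electrons through the ring into the dipole and strengthen the conjugation that the transition state would have to disrupt.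

Energies come in from here on, and barriers are counted from the separated molecules; unless something else is named they are given in electronic energy, in the gas phase, at ωB97M-V/def2-TZVP//B3LYP-D3(BJ)/def2-SVP. Now the barriers themselves. The blind forecast that the barriers would rise in the order the trimethylsilyl member, the 3-chlorophenyl member, the ethyl member and the 4-methoxyphenyl member does not hold: in rising order of the barrier in electronic energy above the separated molecules at ωB97M-V/def2-TZVP//B3LYP-D3(BJ)/def2-SVP in the gas phase: the 3-chlorophenyl member, 9.2 kcal/mol, and the 4-methoxyphenyl member, 9.6 kcal/mol, and the ethyl member, 9.8 kcal/mol, about the same; the trimethylsilyl member, 14.1 kcal/mol. Across all four members the calculation has a range of 4.9 kcal/mol between the lowest and the highest value of the barrier in electronic energy above the separated molecules at ωB97M-V/def2-TZVP//B3LYP-D3(BJ)/def2-SVP in the gas phase in the series. A repeat of the count gives a range of 4.7 kcal/mol between the lowest and the highest value of the barrier in electronic energy above the separated molecules at B3LYP-D3(BJ)/def2-SVP in the gas phase in the series.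

What else changes from one member to the next? Take one quantity at a time, starting with the reaction energy. In rising order of the reaction energy in electronic energy between the separate, relaxed molecules of the two sides at ωB97M-V/def2-TZVP//B3LYP-D3(BJ)/def2-SVP in the gas phase: the 3-chlorophenyl member, -76.4 kcal/mol; the 4-methoxyphenyl member, -75.2 kcal/mol, and the ethyl member, -74.6 kcal/mol, about the same; the trimethylsilyl member, -59.8 kcal/mol.

The geometry at the transition state is the next thing to look at, beginning with the new carbon-carbon contact. In rising order of the length of C3-C1 at the transition state: the trimethylsilyl member, 2.20 Å; the 4-methoxyphenyl member, 2.27 Å, and the ethyl member, 2.27 Å, and the 3-chlorophenyl member, 2.28 Å, about the same. And the new contact between oxygen and carbon? In rising order of the length of O9-C4 at the transition state: the trimethylsilyl member, 2.32 Å; the 4-methoxyphenyl member, 2.41 Å, and the ethyl member, 2.42 Å, and the 3-chlorophenyl member, 2.43 Å, about the same.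

Bond orders come next, and bond orders are Wiberg bond orders in the IAO basis, at B3LYP-D3(BJ)/def2-SVP. The transition state is early in all four members. C3-C1 has covered 28% of the way to its product bond order at the transition state of the trimethylsilyl member, and O9-C4 has covered 22% of the way to its product bond order. Turning to the ethyl member, C3-C1 has covered 23% of the way to its product bond order at the transition state of the ethyl member, and O9-C4 has covered 18% of the way to its product bond order. The two ring-bearing members remain. C3-C1 has covered 23% of the way to its product bond order at the transition state of the 3-chlorophenyl member, and O9-C4 has covered 17% of the way to its product bond order. Then C3-C1 has covered 23% of the way to its product bond order at the transition state of the 4-methoxyphenyl member, and O9-C4 has covered 18% of the way to its product bond order.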